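`C[C:1](F)=[C:7]=O.C[C:4]1=[CH:5]C1`

A methyl group and a fluorine atom sit on C1, the outer carbon of the ketene, and a methyl group sits on C4 of the cyclopropene, in the reaction `C[C:1](F)=[C:7]=O.C[C:4]1=[CH:5]C1>>C[C@:1]1(F)[C:7](=O)[C@H:5]2C[C@@:4]12C`. The step drawn here, read from left to right, is a [2+2] cycloaddition of a ketene with an alkene to a cyclobutanone. The ketene `C[C:1](F)=[C:7]=O` is built on a chain of C1, C7 and oxygen: C1-C7 is drawn as a double bond, and C7 carries a second double bond, to the oxygen. C7 has these two neighbours alone, and C1 has three: the methyl carbon, the fluorine and C7. The partner `C[C:4]1=[CH:5]C1` is a three-membered ring of C4, C5 and one unlabelled methylene carbon, and C4-C5 is the double bond of that ring. C4 bears the methyl group, C5 bears one hydrogen, and the methylene carbon is bonded to both of them. Two bonds form. C1-C4 links the ketene carbon that bears fluorine to the ring carbon that bears methyl, and C7-C5 links the central ketene carbon to the ring carbon that bears hydrogen. C1-C7 drops to a single bond, and C5-C4 drops to a single bond. The carbon-oxygen double bond stays as drawn. In the product `C[C@:1]1(F)[C:7](=O)[C@H:5]2C[C@:4]21C` a new four-membered ring runs through C1, C7, C5 and C4, and it shares C4-C5 with the three-membered ring, which remains. C7 is now a ketone carbon in that ring, C1 keeps its methyl group and fluorine, C4 keeps its methyl group and C5 keeps its hydrogen. The product is drawn as one stereoisomer, with stereocentres at C1, C4 and C5. The geometries come from B3LYP-D3(BJ)/def2-SVP; the barriers, electronic energies in the gas phase, count from the separated molecules. Between B3LYP-D3(BJ)/def2-SVP and ωB97M-V/def2-TZVP this step's barrier moves by +5.6 kcal/mol: from 4.7 kcal/mol to 10.3 kcal/mol. Eight of ten of the 87 steps of its class computed alike show a move between +4.8 kcal/mol and +6.7 kcal/mol, with a median of +5.5 kcal/mol: this step lies inside that span. What to allow for on a next step of this class computed alike: 1.2 kcal/mol around the barrier at B3LYP-D3(BJ)/def2-SVP with the class's median added, as in eight of ten or more of these steps. This step's own sum, 10.2 kcal/mol, misses its barrier at ωB97M-V/def2-TZVP by 0.1 kcal/mol: within the allowance; taken as it is, the barrier at B3LYP-D3(BJ)/def2-SVP misses that at ωB97M-V/def2-TZVP by 5.6 kcal/mol; this step is one of the 87 steps counted.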